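The case is `c1c[cH:6][c:4](-[c:5]2[n:3]nc(SCC(Nc3ccc(C(OCC)=O)cc3)=O)[n:8]2[CH2:2]C)[c:7]([Br:9])c1`. The walk begins at the ethyl ester, whose carbonyl carbon sits on a benzene ring. Opposite the ester on that ring stands an amide nitrogen, and the amide carbonyl leads on to a methylene group and then to a sulfur atom. The sulfur joins a triazole ring, which holds N3 and N8 on either side of C5, with an ethyl group on N8. From C5 a single bond runs to C4 of a further benzene ring, and the walk ends there. Start and end carry the same bonds, and nothing forms or breaks between them. The moving part is the C4-C5 bond itself.

What happens here is the passage of two linked aromatic rings through a common plane. On one side of the axis lies the triazole, on the other the benzene ring with its bromine. Both geometries and energies rest on the neural network potential OrbMol v2. Next to the axis, C7 bears a bromine, C6 bears a hydrogen, N8 bears a methylene carbon and N3 is bare. Going through the plane brings C7 past N3 and C6 past N8.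

The drawing leaves several matters open. How far does one ring turn against the other between the first minimum and the second? Does the axis bond itself change along the way? How near does Br9 come to N3 as it goes by, and how near do H6 and H2 come on the opposite edge? Does the angle at C5 give way? What does the passage cost, in electronic energy and in free energy, and do start and end stand level?

The three points answer in turn. The twist of one ring against the other moves from about 70° through 1° in the transition state to about 85°. The torsion C7-C4-C5-N8 measures 178° at the saddle. In the first minimum C4-C5 is 1.47 Å, at the saddle point 1.48 Å, in the second minimum 1.48 Å. Where C7 passes N3, Br9···N3 closes to 2.95 Å in the transition structure. At the saddle point, where C6 meets N8, H6···H2 is down to 1.83 Å. The potential aims to copy ωB97M-V/def2-TZVPD. The angle C4-C5-N3 reads 123° at the saddle, against 125° in the first minimum and 126° in the second minimum.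

Energies are gas-phase electronic energy, counted from the starting form, unless noted. The passage costs a barrier of 10.9 kcal/mol in electronic energy. The barrier comes from a single starting conformer. The same route carries a free energy barrier of 12.2 kcal/mol at 298 K (low modes treated after Grimme). The end minus the start comes to 0.2 kcal/mol in electronic energy, and the two count as level. In free energy at 298 K the end lies at 0.6 kcal/mol against the start. Only this passage was computed, not the one that brings C7 past N8.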